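A cyano group and a trifluoromethyl group sit right on reacting carbons in this scheme, and a methyl group sits on the nitrogen between the ylide's two carbon ends: `C/[N+:9]([CH2-:6])=[CH:1]\C#N.FC(F)(F)[CH:2]=[CH2:4]>>C[N:9]1[CH2:6][CH2:4][C@H:2](C(F)(F)F)[C@H:1]1C#N`. As drawn, from left to right, this step is a 1,3-dipolar cycloaddition of an azomethine ylide to an alkene.

Reading it as I would read a scheme in a paper, I take the partners one at a time. The ylide is `C/[N+:9]([CH2-:6])=[CH:1]\C#N`. N9 carries the formal positive charge and the methyl group, with a double bond to C1 and a single bond to C6. C6 is a methylene end and carries the formal negative charge. C1 carries one hydrogen and the cyano group. The alkene is `FC(F)(F)[CH:2]=[CH2:4]`. C4 is a bare terminal methylene with two hydrogens, and C2 carries one hydrogen and the trifluoromethyl group. Beyond these three groups, the two molecules carry hydrogens alone, so the substitution can be read off at a glance: one carbon end of each partner is bare and the other bears a group.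

Two bonds form, both between carbons. C1-C2 joins the cyano-bearing carbon of the ylide to the trifluoromethyl-bearing carbon of the alkene. C6-C4 joins the two methylene carbons. C2-C4 and C1-N9 each drop to a single bond. The pairing as drawn puts the two substituted carbons next to each other.

What is new in the product, `C[N:9]1[CH2:6][CH2:4][C@H:2](C(F)(F)F)[C@H:1]1C#N`, is a five-membered ring of N9, C6, C4, C2 and C1. The cyano and trifluoromethyl groups now stand on neighbouring ring carbons, C1 and C2, each a stereocentre as drawn, and N9 is a neutral ring amine bearing its methyl group.

Both barriers are electronic energies in the gas phase, counted from the complex of the two partners, on geometries from B3LYP-D3(BJ)/def2-SVP. Counted from the separated molecules this step's barrier at B3LYP/def2-SVP is 2.6 kcal/mol: the two first bind to a complex 0.2 kcal/mol below them, and it is from that complex that the climb to the saddle point starts; so the barriers here count from it. Keep basis-set superposition in mind: with a double-zeta basis, partners that sit close use each other's basis functions, so the complex and the saddle point both come out a few kcal/mol too low relative to the separated molecules. This step's barrier is 2.8 kcal/mol at B3LYP/def2-SVP and 1.3 kcal/mol at B3LYP-D3(BJ)/def2-SVP: it moves by -1.5 kcal/mol. Of its class 308 steps are computed alike: for them that move has a median of -2.1 kcal/mol, and eight of ten lie between -3.2 kcal/mol and -1.3 kcal/mol: this step lies inside that span. The barrier at B3LYP/def2-SVP with the class's median added came within 1.1 kcal/mol of the barrier at B3LYP-D3(BJ)/def2-SVP in eight of ten or more of these steps: allow for as much on a next step of the class. For this step the sum is 0.7 kcal/mol and the barrier at B3LYP-D3(BJ)/def2-SVP 1.3 kcal/mol: 0.6 kcal/mol apart, within the allowance; with nothing added the two barriers lie 1.5 kcal/mol apart; this step is one of the 308 steps counted.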